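What can be read off the drawing `C[C@H:6]([O:9][CH:4]=O)[NH2:2]>>C[CH:6]=[O:9].O=[CH:4][NH2:2]` before any number is asked for? In the reactant `C[C@@H:6]([NH2:2])[O:9][CH:4]=O`, C6 carries a methyl group, a hydrogen, the amino nitrogen N2 and the ester oxygen O9. O9 is bonded in turn to the formyl carbon C4, which bears a hydrogen and a carbonyl oxygen. The products are `C[CH:6]=[O:9]` and `[NH2:2][CH:4]=O`. Between the two drawings N2-C4 forms, C4-O9 breaks, C6-N2 breaks, and C6-O9 rises to a double bond. No hydrogen changes its place.

What would one guess from that alone? The forecaster reasoned that a formyl cation on its own would be a poor species, so the lone pair on nitrogen should assist by attacking C4. It therefore expected the new bond to nitrogen to be substantially formed at the saddle point. The acyl-oxygen bond was expected to be moderately stretched there. On a scale of bond order the forecaster judged the two close, and it guessed that the cleavage of C4-O9 would be further along than the new bond. For the barrier the forecaster argued that a small ring and a separation of charge should make it costly, and it thought that the nucleophilic nitrogen and the electrophilic carbon would offset part of the cost.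

The RGD1 data set gives the saddle point and the energies: electronic energies at B3LYP-D3/TZVP in the gas phase, each side as the set optimised it, each molecule on its own. Ours, on the set's geometries, are the bond orders (Wiberg, IAO basis) and the IAO charges, at B3LYP-D3(BJ)/def2-SVP. The set assigned the saddle point to this reaction with a trained classifier, and it reports no path followed from it at a DFT level.

What has to be known now is the geometry of the ring of four reacting atoms. The optimised saddle point shows N2-C4 at 1.57 Å and C4-O9 at 1.98 Å and C6-N2 at 1.67 Å at the transition state. For the bond to nitrogen, the forecast of 1.60 Å for N2-C4 was 0.03 Å too long, which counts as a hit. On the acyl-oxygen distance: the forecast of 1.75 Å for C4-O9 was 0.23 Å too short.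

Lengths alone do not tell how far a bond has changed, and bond orders are the thing to ask for. In those terms N2-C4 stands at 63% of its change in bond order, and C4-O9 stands at 74% of its change in bond order. The blind forecast that C4-O9 would be further along than N2-C4 at the transition state has the numbers leaning in its favour: they put C4-O9 ahead, though not by enough on every measure for a firm call. What of the third bond? C6-N2 stands at 35% of its change in bond order at the transition state, and N2-C4 is further along than C6-N2 at the transition state. Where does the picture as a whole stand? The saddle point is central.

How high is the climb? The calculation finds a barrier above the reactant that comes to 46.6 kcal/mol. Against this value, the blind forecast of 48.0 kcal/mol for the barrier was 1.4 kcal/mol too high, which counts as a hit. How do the two sides compare? The answer is a 6.6 kcal/mol reaction energy. For the way back there remains a 40.0 kcal/mol reverse barrier above the separate products.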